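Groups at the reacting atoms, straight off the drawing, as a note for my later self: `[N-:6]=[N+:1]=[O:9].O=C(OCc1ccccc1)[CH:3]=[CH2:5]>>O=C(OCc1ccccc1)[C@H:3]1[N:6]=[N:1][O:9][CH2:5]1`. C3 is the alkene carbon with one hydrogen and the ester group, and the ester's carbonyl carbon sits directly on it. C5 is the other alkene carbon, a methylene end with two hydrogens and no substituent. The benzyl group hangs on the single-bonded oxygen of the ester and touches none of the reacting atoms; the ester group and the phenyl ring come through the reaction as drawn, unchanged. The other partner is a chain of three atoms with no substituent at all: N6 at one end with a formal negative charge, N1 in the middle with a formal positive charge, O9 at the other end with no formal charge.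

The step drawn here, read from left to right, is a 1,3-dipolar cycloaddition of nitrous oxide to an alkene.

Now the bonds, atom by atom. Two bonds form, each joining an end of the chain to an alkene carbon. O9-C5 is the new bond at the methylene end. N6-C3 is the new bond at the carbon with the ester group. C5-C3 drops to a single bond, and O9-N1 drops to a single bond. The two nitrogens are drawn with a double bond between them on both sides of the arrow, so the drawing alone shows no change there. The formal charges on the chain are gone on the right.

Nothing leaves, so the product `O=C(OCc1ccccc1)[C@@H:3]1[CH2:5][O:9][N:1]=[N:6]1` holds every atom of both partners. Walking round its ring: C3, N6, N1, O9, C5 and back to C3. In that ring C3 is bonded to N6, C5, its hydrogen and the ester's carbonyl carbon, four different neighbours, and the product is drawn with one definite configuration there. C5 still has its two hydrogens and now has O9 as a neighbour in place of the double bond partner alone. In the transition state the ester's carbonyl group is s-cis to the C5-C3 double bond, and the reacting atoms are in a ring of five atoms.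

Counted from the complex of the two partners, the energies are electronic, at B3LYP-D3(BJ)/def2-SVP in the gas phase; how far a bond has come is measured by the share made of its change in Wiberg bond order from end to end of the path. The step has a barrier of 29.1 kcal/mol and a reaction energy of +2.3 kcal/mol. The saddle point in numbers: O9-C5 1.98 Å (bond order 0.40) and N6-C3 2.06 Å (bond order 0.41). There the two forming bonds have come 43% of their way on the mean; in its class, 71 steps computed alike, the median is 42% and eight of ten lie between 39% and 46%: this step lies inside that span. Of these steps the half with a reaction energy of +0.9 kcal/mol or under has its saddle points at a median of 40%, the other half at 44%: in this class the bonds have come less far at the saddle points of the steps with the lower reaction energies; this step is of the half with the higher reaction energies. Over 87 classes computed alike the classes' saddle points lie at a median of 27% in the most downhill third of the classes, by their median reaction energies (-107.9 kcal/mol to -31.5 kcal/mol), of 39% in the middle third and of 51% in the third at the uphill end (-9.5 kcal/mol to +39.7 kcal/mol); this step's class, at +0.9 kcal/mol, stands in the last third; for related steps textbooks know this direction, the more downhill the earlier the saddle point, as the Hammond postulate. A next step of this step's class has 4 points to allow for around the class's median: eight of ten or more of its steps keep within that; less far the lower that next step's reaction energy. For steps of this kind ωB97M-V/def2-TZVP puts the reaction energy about 6 kcal/mol lower than B3LYP-D3(BJ)/def2-SVP does, which would make it about -4 kcal/mol for this step. Whether the step is uphill or downhill therefore depends on the level. At ωB97M-V/def2-TZVP the median reaction energy for this step's class would be about -5 kcal/mol in place of +0.9 kcal/mol, so over half of the steps counted for it are downhill, not uphill.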